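`c1ccc(O[C@H:7]([CH2:6][CH:4]=[CH2:1])[CH:2]=[CH2:9])cc1>>c1ccc(O/[CH:7]=[CH:2]/[CH2:9][CH2:1][CH:4]=[CH2:6])cc1`

`COC(OC)[C@@H:7]([CH2:6][CH:4]=[CH2:1])[CH:2]=[CH2:9]>>COC(OC)/[CH:7]=[CH:2]/[CH2:9][CH2:1][CH:4]=[CH2:6]`

The two reactions shown share their class: either one, taken from left to right as drawn, is a Cope rearrangement.

The two reactions differ in a single group, the one on C7: the phenoxy group in the phenoxy member, where an oxygen atom joins C7 to the benzene ring, and the dimethoxymethyl group in the dimethoxymethyl member, where C7 is bonded to a carbon carrying two methoxy groups. The left-hand side of each reaction is an open-chain diene with its double bonds at C1-C4 and C2-C9. C7 is the branching carbon of that chain: it bears the group, a hydrogen, C2 and the methylene carbon C6, which is bonded to C4. The right-hand side is an open-chain diene of the same formula, whose chain runs from C7 through C2, C9, C1 and C4 to C6. In both members, C1-C9 forms and C6-C7 breaks. C4-C6 rises to a double bond, and C7-C2 rises to a double bond, drawn trans. C1-C4 drops to a single bond, as does C2-C9. The group stands directly on an atom whose bonds change: on the left-hand side on a carbon of the breaking bond C6-C7, on the right-hand side on a carbon of the double bond C7-C2.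

One definition serves both members: right-hand side less left-hand side, taken between the reactant and the product, each at its lowest located minimum; only the level changes; the reaction energies stay electronic and in the gas phase; reaction energies are ranked with their signs, the more negative being the lower, and not ranked at 1.0 kcal/mol or less apart; the structures of reactants and products were optimised once, at B3LYP-D3(BJ)/def2-SVP, and both levels use them.

At B3LYP/def2-SVP the reaction energy of the phenoxy member is -3.0 kcal/mol and that of the dimethoxymethyl member -1.3 kcal/mol; the phenoxy member's reaction energy is the lower of the two, by 1.7 kcal/mol.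

For the reaction energy at B3LYP-D3(BJ)/def2-SVP the calculation returns -2.4 kcal/mol for the phenoxy member and 1.0 kcal/mol for the dimethoxymethyl member: the phenoxy member is lower in reaction energy by 3.4 kcal/mol.

On paper, the dimethoxymethyl member's reaction forwards and the phenoxy member's backwards add up to an exchange, whose energy is the dimethoxymethyl member's reaction energy less the phenoxy member's.

As the level changes, the phenoxy member's reaction energy shifts by +0.6 kcal/mol, the dimethoxymethyl member's by +2.3 kcal/mol; that takes the difference from +1.7 kcal/mol to +3.4 kcal/mol: a change of 1.7 kcal/mol.

In this class, where 249 pairs of 192 reactions are counted, a pair's difference changes by a median of 0.9 kcal/mol, against 1.2 kcal/mol for a reaction energy alone, both as sizes; in eight pairs out of ten the change is 1.7 kcal/mol or less; 201 pairs can be ranked at B3LYP/def2-SVP, and at B3LYP-D3(BJ)/def2-SVP the ranking is unchanged in 160, reversed in 2 and lost, as too close, in 39; this pair is part of that count.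

Looking ahead to the next pair of this class, estimate the difference at B3LYP-D3(BJ)/def2-SVP by the one at B3LYP/def2-SVP; eight times out of ten the two lie within 1.7 kcal/mol; of the 201 ranked pairs the ranking survives in 160; for a single reaction energy the median shift is 1.2 kcal/mol, above the difference's 0.9 kcal/mol yet under two times that; the counts compare one setting with the other and give no verdict on either level.

For this pair the rule is off by 1.7 kcal/mol, a miss within the 1.7 kcal/mol that covers eight pairs in ten; and the phenoxy member keeps the lower reaction energy from B3LYP/def2-SVP to B3LYP-D3(BJ)/def2-SVP.

How often such an estimate holds was counted on some computed cases of the class; for further cases it may hold less often.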